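`COC(=O)C[N+:2](=[CH2:9])[O-:3].COC[N:7]=[CH2:4]`

Both reactions use the same imine, `[CH2:4]=[N:7]COC`, with a methoxymethyl group on N7 and a methylene end at C4. Its partner in both is a dipole with a methylene end at C9, N2 in the middle and O3 as the oxygen end. With the (methoxycarbonyl)methyl group on N2 the reaction is `COC(=O)C[N+:2](=[CH2:9])[O-:3].COC[N:7]=[CH2:4]>>COC[N:7]1[CH2:9][N:2](CC(=O)OC)[O:3][CH2:4]1`, and with the ethyl group on N2 it is `CC[N+:2](=[CH2:9])[O-:3].COC[N:7]=[CH2:4]>>CC[N:2]1[CH2:9][N:7](COC)[CH2:4][O:3]1`. In each drawing C9-N7 forms and O3-C4 forms, and a ring of five atoms closes: N7, C9, N2, O3 and C4. C9-N2 drops to a single bond and N7-C4 drops to a single bond.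

The one thing I have changed is the group on N2. The (methoxycarbonyl)methyl group carries an ester, and the ethyl group is a plain two-carbon chain. Nothing else in the two drawings differs. N2 makes no new bond itself. It is the atom next to C9 and next to O3, and both of those make one.

Anyone planning to make these rings has two questions. What barrier comes with each group? And what is different at the transition state, at the atoms doing the reacting?

Unless something else is named, an energy here is an electronic energy at ωB97M-V/def2-TZVP on geometries from B3LYP-D3(BJ)/def2-SVP in the gas phase and a barrier is counted from the separated molecules. The members are compared by their exo transition states, and the endo ones are left out. The barrier question comes first. In the calculation, going from the (methoxycarbonyl)methyl member to the ethyl member raises the barrier in electronic energy above the separated molecules at ωB97M-V/def2-TZVP//B3LYP-D3(BJ)/def2-SVP in the gas phase by 2.2 kcal/mol, from 9.1 kcal/mol to 11.3 kcal/mol.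

Now to the transition states. Bond orders are Wiberg bond orders in the IAO basis and charges are IAO charges, at B3LYP-D3(BJ)/def2-SVP. Where on the path does each one stand? The transition state is central in both members. Take the ethyl member: how do the two new bonds stand against each other? At the transition state of the ethyl member, O3-C4 and C9-N7 are about equally far along. For the pair, the two members are about the same in the mean share of their change in bond order that the two forming bonds have made, the charge on C9, the charge on C4 and the synchronicity, all at the transition state.

Next come N7 and O3, the atoms that bond to C9 and C4. In the calculation, the charge on N7 at the transition state of the ethyl member, -0.35 e, is more positive than that at the transition state of the (methoxycarbonyl)methyl member, -0.38 e. The computed structures have O3 with a charge of -0.41 e at the transition state of the (methoxycarbonyl)methyl member and O3 with a charge of -0.43 e at the transition state of the ethyl member.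

Where does each step end? The reaction energy in electronic energy between the separate, relaxed molecules of the two sides at ωB97M-V/def2-TZVP//B3LYP-D3(BJ)/def2-SVP in the gas phase for the (methoxycarbonyl)methyl member, -31.0 kcal/mol, is lower than that for the ethyl member, -27.3 kcal/mol.

The method that gave the geometries has barriers of its own: the barrier in electronic energy above the separated molecules at B3LYP-D3(BJ)/def2-SVP in the gas phase for the (methoxycarbonyl)methyl member, 4.6 kcal/mol, is lower than that for the ethyl member, 8.4 kcal/mol.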